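I start with what is drawn: `COc1c(cc(OC)cc1)C(/[CH:7]=[CH:6]/c1c(C)ccs1)=O.[CH:1]1C[CH:3]=[CH:8][CH:2]=1.FC(F)(c1cc(NC(Nc2cc(C(F)(F)F)cc(c2)C(F)(F)F)=S)cc(C(F)(F)F)c1)F>>[CH:2]1[C@@H:1]2[C@@H:6](c3sccc3C)[C@H:7](C(c3cc(OC)ccc3OC)=O)[C@H:3]([CH:8]=1)C2.c1c(NC(Nc2cc(cc(C(F)(F)F)c2)C(F)(F)F)=S)cc(cc1C(F)(F)F)C(F)(F)F`

This is a Diels-Alder reaction of an unsaturated carbonyl compound with a thiourea beside it.

I read the labels. In the substrate, C7 and C6 are the alkene carbons. C7 is joined to the carbonyl carbon. C6 carries the five-membered sulfur ring with its methyl group. The cyclopentadiene brings C1, C2, C8 and C3, and its methylene carbon links C1 and C3. The diaryl thiourea stands on both sides as the same structure.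

I commit to the bonds. C6-C1 forms. C7-C3 forms. C7-C6 becomes single, and so do C1-C2 and C8-C3. C2-C8 becomes a double bond.

Now the forecast. The forecaster was shown the drawings, the bonds that change, the method and the questions, but no number. The forecaster thought the cyclopentadiene a very reactive diene, locked in shape. It reasoned that the sulfur ring on C6 would donate into the alkene and make C6 a poorer electrophile. It expected the dimethoxyphenyl ring to weaken the ketone as an acceptor. The forecaster argued that contacts from the thiourea to the carbonyl oxygen would polarise the enone and lower its acceptor orbital. It concluded that the barrier should end up somewhat above that of a simple activated enone.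

The forecaster reasoned that the polarised enone would put its largest acceptor coefficient on C6. It expected an uneven transition state, with C6-C1 the shorter of the two forming bonds and C7-C3 the longer.

I turn to the calculation. The measure is gas-phase electronic energy, from the minimum on the reactant side; in that minimum the molecules form one complex. The neural network potential OrbMol v2 provided both geometries and energies. The potential was trained to match ωB97M-V/def2-TZVPD. A small network taught on related steps at the potential's target DFT level corrected geometries and energies alike.

How high is the climb? The computation yields a barrier that comes to 18.0 kcal/mol. The blind forecast of 16.0 kcal/mol for the barrier turned out 2.0 kcal/mol too low. A single arrangement and conformer of the partners was followed, and a lower one is not ruled out.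

For the step as a whole I note a -16.6 kcal/mol reaction energy between the minima at either end, where the products stay together as one complex.

Next I look inside the saddle point. Wiberg bond orders were computed with GFN2-xTB. For the two new bonds I read a bond order of 0.39 for C6-C1 in the transition state and a bond order of 0.20 for C7-C3. The alkene of the substrate shows a bond order of 1.35 for C7-C6. The diene carbons show a bond order of 1.41 for C1-C2, a bond order of 1.39 for C2-C8 and a bond order of 1.51 for C8-C3.

I want distances now. For scale, I take the product, with C6-C1 at 1.57 Å at the end of the path and C7-C3 measuring 1.58 Å in the path's last minimum.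

Back to the saddle point. The computed structure has C6-C1 measuring 2.05 Å at the saddle. The guess of 2.12 Å for C6-C1 lay 0.07 Å too long.

One distance remains. The same structure has a C7-C3 distance of 2.41 Å at the transition state. The guess of 2.48 Å for C7-C3 was 0.07 Å too long. A hydrogen bond that is not drawn joins a hydrogen on nitrogen of the diaryl thiourea to a carbonyl oxygen at all three points. Not drawn is a hydrogen bond at all three points, from another hydrogen on nitrogen of the diaryl thiourea to a carbonyl oxygen. The carbonyl group on the alkene lies under the diene (endo), and the other approach is not told here.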